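The cyclobutyl member: `C[C:1]1=[C:7](C2CCC2)[CH2:6][O:9][S@:4](=O)[CH2:2]1>>C[C:1]([C:7](C1CCC1)=[CH2:6])=[CH2:2].O=[S:4]=[O:9]`. The methoxycarbonyl member: `COC(=O)[C:7]1=[C:1](C)[CH2:2][S@:4](=O)[O:9][CH2:6]1>>COC(=O)[C:7]([C:1](C)=[CH2:2])=[CH2:6].O=[S:4]=[O:9]`. The two reactions shown share their class: either one, taken from left to right as drawn, is a retro-hetero-Diels-Alder loss of sulfur dioxide from a sultine to a diene.

The one change between the two structures lies on C7, which bears a cyclobutyl ring in the cyclobutyl member and a methoxycarbonyl group in the methoxycarbonyl member. Each left-hand side is a single molecule, a six-membered ring of C1, C7, C6, O9, S4 and C2, with a double bond between C1 and C7, a methyl group on C1 and a doubly bonded oxygen on S4. Each right-hand side consists of two molecules: an open-chain diene with the carbon skeleton C2, C1, C7, C6, and sulfur dioxide, which holds S4, O9 and the second oxygen. The bonds C2-S4 and C6-O9 are gone on the right-hand side, and the ring with them. C2-C1 rises to a double bond, C7-C6 rises to a double bond, O9-S4 rises to a double bond and C1-C7 drops to a single bond. The varied group is bonded directly to C7, an atom whose bonds change, on each side: C7 is a ring carbon on the left-hand side and an inner carbon of the diene on the right-hand side. The atom attached to C7 is a ring carbon of the cyclobutyl group in the cyclobutyl member and the carbonyl carbon in the methoxycarbonyl member.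

Two reaction energies within 1.0 kcal/mol of each other are too close to call; otherwise the more negative one is named as the lower; only the level changes; the reaction energies stay electronic and in the gas phase; the same structures, those optimised at B3LYP-D3(BJ)/def2-SVP, are used at both levels; a reaction energy is, for both members, the difference between the separate, relaxed molecules of the two sides, left-hand side subtracted from right-hand side. The cyclobutyl member's reaction energy at B3LYP-D3(BJ)/def2-SVP amounts to 15.3 kcal/mol, the methoxycarbonyl member's to 16.9 kcal/mol; the difference comes to 1.6 kcal/mol, and the lower value belongs to the cyclobutyl member. The cyclobutyl member has a reaction energy of 4.7 kcal/mol at B3LYP-D3(BJ)/def2-TZVP, the methoxycarbonyl member one of 7.4 kcal/mol: a difference of 2.7 kcal/mol, and the cyclobutyl member lies lower. The methoxycarbonyl member's reaction energy less the cyclobutyl member's equals the energy of an exchange on paper, in which the methoxycarbonyl member's reaction runs forwards and the cyclobutyl member's backwards. On going from B3LYP-D3(BJ)/def2-SVP to B3LYP-D3(BJ)/def2-TZVP the reaction energy of the cyclobutyl member shifts by -10.6 kcal/mol, the one of the methoxycarbonyl member by -9.5 kcal/mol; the difference between the two changes by 1.1 kcal/mol, from +1.6 kcal/mol to +2.7 kcal/mol. Within the class (306 counted pairs from 266 reactions), by size, reaction energies shift by 10.7 kcal/mol in the median and differences change by 0.3 kcal/mol; eight in ten differences change by no more than 0.9 kcal/mol; a lower member is named at B3LYP-D3(BJ)/def2-SVP in 159 pairs; at B3LYP-D3(BJ)/def2-TZVP that member stays lower in 130, gives way in none, and the call is too close in 29; this pair is one of the pairs counted for the class. If a pair is a new one of this class, the difference at B3LYP-D3(BJ)/def2-SVP is kept as the estimate at B3LYP-D3(BJ)/def2-TZVP, with 0.9 kcal/mol either way covering eight cases out of ten; in 130 of the 159 ranked pairs the lower member stays the same; single reaction energies are shifted at least twice as much, 10.7 kcal/mol against 0.3 kcal/mol in the median; the 0.9 kcal/mol reflects how the differences scatter, not how accurate either level is. In this pair the difference changes by 1.1 kcal/mol, outside the rule's 0.9 kcal/mol; the ranking is the same both times: the cyclobutyl member lies lower at B3LYP-D3(BJ)/def2-SVP and at B3LYP-D3(BJ)/def2-TZVP.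

How often such an estimate holds was counted on some computed cases of the class; for further cases it may hold less often.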